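`OC[CH2:4][O:14][CH2:3][CH3:5]>>[CH2:5]=[CH2:3].[H][H].OC[CH:4]=[O:14]` forms one bond, H5-H4, and breaks three, C5-H5, C3-O14 and C4-H4. `N[C:11](=O)[C@@H:10](N)[CH2:13][OH:9]>>N[CH:10]=[CH2:13].N[C:11](=O)[OH:9]` forms one bond, C11-O9, and breaks two, C10-C11 and C13-O9. In the order drawn, these are the first reaction and the second reaction of this discussion, and each is a single step.

The starting molecule of the first reaction is an open chain with a hydroxyl group at one end and an ether linkage in its interior. The ether oxygen O14 carries an ethyl group on one side, made up of the methylene carbon C3 and the methyl carbon C5. On its other side O14 carries the methylene carbon C4, which continues to a hydroxymethyl group. H5 is one of the three hydrogens on C5, and H4 is one of the two hydrogens on C4. Neither of these two atoms stays on carbon: each leaves the carbon that held it, and the pair ends as a molecule of dihydrogen. C3-O14 breaks, and the ethyl group is cut away from the oxygen. C5-C3 rises to a double bond, and these two carbons leave as ethene. O14-C4 rises to a double bond, and the former ether oxygen is now a carbonyl oxygen. The remaining fragment is `[O:14]=[CH:4]CO`, an aldehyde with C4 as its carbonyl carbon and the hydroxymethyl group still attached. The hydroxyl group and the carbon-carbon bond next to it stay as they are. One molecule ends as three: ethene, dihydrogen and the aldehyde. The atoms C5, H5, H4, C4, O14 and C3 are the reacting atoms, and at the saddle point they form a ring of six atoms. The products hold three features that the starting molecule lacks: a carbon-carbon double bond, a carbonyl group and a bond between two hydrogens.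

The starting molecule of the second reaction is also an open chain, and it bears an amide group at one end and a hydroxyl group at the other. The amide carbon C11 carries the carbonyl oxygen and an amino group, and it is bonded to C10. C10 is a stereocentre with a further amino group, one hydrogen and the methylene carbon C13. C13 carries the hydroxyl group, and O9 is the oxygen of that group. C13-O9 breaks and C11-O9 forms, and the oxygen with its hydrogen passes from one carbon to another. C10-C11 breaks, and the amide carbon is parted from the chain. C10-C13 rises to a double bond. The two carbons end as `[CH2:13]=[CH:10]N`, an alkene that bears an amino group on C10. C11 ends as the centre of `N[C:11](=O)[OH:9]`, where one carbon holds the carbonyl oxygen, an amino group and the hydroxyl group. The stereocentre at C10 is gone in the products, where C10 is part of the double bond. The atoms C10, C11, O9 and C13 are the reacting atoms, and at the saddle point they form a ring of four atoms. One molecule ends as two, and the carbonyl group and both amino groups are present from start to end. No bond to hydrogen changes in this drawing: every hydrogen stays on the atom that held it at the start.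

Side by side, the drawings share several features. Each starts from a single open chain that bears a hydroxyl group, each breaks a carbon-oxygen bond, and each ends with a new carbon-carbon double bond. Their differences are plain too. The second reaction breaks a carbon-carbon bond and forms a carbon-oxygen bond, and the first reaction does neither. The first reaction makes a carbonyl group out of an ether oxygen, whereas the second reaction carries its carbonyl group through unchanged. Nitrogen appears in the second reaction alone, in two amino groups, and the first reaction has oxygen as its only heteroatom. The first reaction gives three molecules from one, the second reaction two from one. Going back over the two drawings, in the first reaction a hydrogen is among the atoms whose bonds form or break, in the second reaction none is; both start from one molecule and end as more than one; the two are paired because their electronic barriers lie within 5.0 kcal/mol, their heavy atoms within three, they share no molecule and are not of one class.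

All barriers here stand at ωB97M-V/def2-TZVP on geometries from B3LYP-D3(BJ)/def2-SVP in the gas phase; each barrier is counted from the minimum at the reactant end of the path. Temperature 298.15 K; zero-point and thermal terms from a frequency calculation at B3LYP-D3(BJ)/def2-SVP. The barrier of the first reaction, kind by kind, in kcal/mol: 80.7 (electronic energy), 73.3 (with zero-point energy), 73.4 (enthalpy), 73.0 (free energy, harmonic, 1 atm), 73.1 (free energy, low modes after Grimme, 1 M). The second reaction's barrier in kcal/mol: electronic energy 76.4; with zero-point energy 72.4; enthalpy 72.7; free energy (harmonic, 1 atm) 72.6; free energy (low modes after Grimme, 1 M) 72.3. From 1 atm to 1 M neither free-energy barrier moves: in each reaction one species becomes one saddle point. The low modes' treatment after Grimme moves the first reaction's barrier by about +0.1 and the second's by about -0.2 kcal/mol in the last step, apart from the standard state.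

In electronic energy the first reaction's barrier is the higher by 4.3 kcal/mol; in free energy (low modes after Grimme, 1 M) the two lie within 1.0 kcal/mol of each other: the gap has closed to within that mark. Zero-point energy changes the first reaction's barrier less the second's by -3.4, the step to enthalpy by -0.2, the step to free energy by -0.3 and the last step by +0.4 kcal/mol: -3.5 kcal/mol in all, from +4.3 kcal/mol in electronic energy to +0.8 kcal/mol in free energy (low modes after Grimme, 1 M); a plus raises the first reaction's barrier against the second's. No other step moves the gap as far as zero-point energy does; in 81 of every 100 pairs of this kind (a hydrogen at the changing bonds in one reaction alone; both from one molecule to more than one) drawn as this one is, computed alike, in which one step leads at all, the same step leads. With zero-point energy the first reaction's barrier changes by -7.4 and the second reaction's by -4.0 kcal/mol: the lower step, by 3.4 kcal/mol, is the first reaction's. C5-H5 belongs to the methyl end of the ethyl group as drawn. In the optimised structures, above 2,500 cm-1 the first reaction has ten modes in the reactant and eight at the saddle point, the second eight and eight; in both the first count equals the number of bonds to hydrogen atoms; the first reaction has two such modes fewer at its saddle point and two bonds to hydrogen that break, C5-H5 and C4-H4; the second reaction has none fewer and none that breaks. Counting bonds to hydrogen on one side and everything else on the other, of the two zero-point steps the modes above 2,500 cm-1 give -8.2 in the first reaction and +0.7 kcal/mol in the second, 8.9 kcal/mol apart, the lower in the first reaction; all other modes together give +0.8 in the first and -4.7 kcal/mol in the second. Returning to the ether chain and the amide chain, in this pair, as in 82 of 100 of its kind, the lower zero-point step is that of the reaction with a hydrogen among the atoms whose bonds form or break; here every pair of the kind is counted, whichever step leads, and only the two zero-point steps are compared. The modes above 2,500 cm-1 are the stretches of the bonds to hydrogen; in the first reaction the two bonds to hydrogen that break have no such stretch at the saddle point, and these stretches' zero-point energy comes off the barrier; all other modes together take back 5.5 kcal/mol of the 8.9 kcal/mol that the modes above 2,500 cm-1 put between the two zero-point steps.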